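`O=[C:4]1[O:3][C@@H:10]2[CH:11]=[CH:2][C@@:9]1(F)[CH:6]=[CH:5]2>>O=[C:4]=[O:3].F[c:9]1[cH:2][cH:11][cH:10][cH:5][cH:6]1`

`COc1ccc([C:5]2=[CH:6][C@@:9]3(F)[C:4](=O)[O:3][C@@H:10]2[CH:11]=[CH:2]3)cc1>>O=[C:4]=[O:3].COc1ccc(-[c:5]2[cH:10][cH:11][cH:2][c:9](F)[cH:6]2)cc1`

Taken from left to right as drawn, the one reaction is a retro-Diels-Alder loss of carbon dioxide from the bicyclic adduct of a 2-pyrone and an alkyne and so is the other.

The single change between the two structures lies on C5, which carries a hydrogen atom in the hydrogen member and a 4-methoxyphenyl group in the 4-methoxyphenyl member. The left-hand side of each reaction is one bicyclic molecule. Its bridgeheads are C9, which bears the fluorine, and C10, and three bridges join them: C4 with O3, where C4 also bears the carbonyl oxygen; C2 with C11; and C6 with C5. The right-hand side of each reaction is two molecules: carbon dioxide, and a fluorobenzene, which in the 4-methoxyphenyl member bears the 4-methoxyphenyl group.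

In both members, C9-C4 breaks and C10-O3 breaks. C4 and O3 stand in the carbon dioxide, and O3-C4 rises to a double bond. C2, C11, C10, C5, C6 and C9 make up a six-membered carbon ring on both sides, and on the right-hand side it is a benzene ring. C2-C11 and C6-C5, drawn as double bonds on the left-hand side, give up double-bond character, while C9-C2, C9-C6, C11-C10 and C10-C5 gain double-bond character.

On the left-hand side, the changed group stands on C5, one end of the C6-C5 double bond and next to C10, the atom of C10-O3. C9, the atom of C9-C4, lies two bonds from C5 through C6. On the right-hand side, the group stands on the ring carbon C5, between C10 and C6.

Lower means further towards the negative; at 1.0 kcal/mol or less apart, two reaction energies are too close to call; the level B3LYP-D3(BJ)/def2-SVP and the gas phase are common to the four reaction energies; structures are not part of the comparison: reactants and products are those of B3LYP-D3(BJ)/def2-SVP, and so are the harmonic frequencies; right-hand side less left-hand side, taken between the separate, relaxed molecules of the two sides: that is either member's reaction energy; each free energy is that of ideal gases at 1 atm and 298.15 K; where one molecule becomes two, vibration is traded for the free motion of a further molecule, and the entropy so gained puts the reaction energy in free energy below the electronic one.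

For the reaction energy in electronic energy the calculation returns -53.5 kcal/mol for the hydrogen member and -50.5 kcal/mol for the 4-methoxyphenyl member: a difference of 3.0 kcal/mol, and the hydrogen member lies lower.

Taken in free energy, the reaction energy is -66.2 kcal/mol in the hydrogen member's case and -63.6 kcal/mol in the 4-methoxyphenyl member's: a difference of 2.6 kcal/mol, and the hydrogen member lies lower.

The difference, the 4-methoxyphenyl member's reaction energy less the hydrogen member's, is what a formal exchange would cost or give: the 4-methoxyphenyl member's reaction forwards together with the hydrogen member's backwards.

From electronic energy to free energy, -12.7 kcal/mol is the shift of the hydrogen member's reaction energy and -13.1 kcal/mol that of the 4-methoxyphenyl member's: the difference goes from +3.0 kcal/mol to +2.6 kcal/mol, a change of 0.4 kcal/mol.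

From 245 reactions of this class 326 pairs were formed and counted: one reaction energy shifts by 13.4 kcal/mol and a pair's difference by 0.4 kcal/mol (median sizes); in eight pairs out of ten the difference changes by 0.8 kcal/mol at most; 247 pairs can be ranked in electronic energy, and in free energy the ranking is unchanged in 213, reversed in none and lost, as too close, in 34; this pair is part of that count.

If the pair is a new one of this class, the difference in electronic energy is kept as the estimate in free energy, with 0.8 kcal/mol either way covering eight cases out of ten; the lower member stays the lower in 213 of 247 pairs that can be ranked; single reaction energies are shifted at least twice as much, 13.4 kcal/mol against 0.4 kcal/mol in the median; agreement between the two settings is counted; the accuracy of the harmonic treatment is a separate matter.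

In this pair the difference changes by 0.4 kcal/mol, within the rule's 0.8 kcal/mol; the hydrogen member stays the lower member, in electronic energy and in free energy.

How often such an estimate holds was counted on some computed cases of the class; for further cases it may hold less often.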